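`Fc1ccccc1[C@@H:8]([CH3:1])[O:3][CH:2]=[O:6]>>Fc1ccccc1[CH:8]=[CH2:1].[O:3]=[CH:2][OH:6]`

`N#Cc1cccc([C@@H:8]([CH3:1])[O:3][CH:2]=[O:6])c1>>N#Cc1cccc([CH:8]=[CH2:1])c1.[O:3]=[CH:2][OH:6]`

As drawn, from left to right, either reaction is an ester pyrolysis (syn elimination of an acid from a carboxylic or carbonic ester).

In both reactions the reacting part is the same: a formate ester of a secondary alcohol. C8 carries one hydrogen, an aryl ring and the methyl carbon C1, and H1 is one of the hydrogens on C1. C8 is tied through the ester oxygen O3 to the formyl carbon C2, whose carbonyl oxygen is O6. The bond changes are the same as well. The H1-O6 bond forms, while the H1-C1 and C8-O3 bonds break. C1-C8 rises to a double bond, O3-C2 rises to a double bond, and C2-O6 drops to a single bond.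

One group differs: the aryl ring on C8, and C8 is itself an atom with a bond that breaks. The 2-fluorophenyl member has a fluorine on the ring carbon next to the one bonded to C8, the ortho position. The 3-cyanophenyl member has a cyano group at the meta position, with one ring carbon between its own carbon and the one bonded to C8. Each reaction gives formic acid and a styrene built on C8 and C1. The styrene from the 2-fluorophenyl member keeps the fluorine, and the one from the 3-cyanophenyl member keeps the cyano group.

Electronic energy and the level B3LYP-D3(BJ)/def2-SVP apply to every barrier here; each structure is the one optimised in the gas phase, with the solvent model added by a single-point calculation; at 1.0 kcal/mol or less a gap counts as too close to call; the two barriers have the same kind of zero: the reactant at its lowest located minimum.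

The 2-fluorophenyl member comes to a barrier of 43.5 kcal/mol in the gas phase, the 3-cyanophenyl member to one of 44.4 kcal/mol; at 0.9 kcal/mol apart the two are too close to call.

In a conductor-like polarizable continuum model of toluene the barrier is 42.0 kcal/mol for the 2-fluorophenyl member and 43.6 kcal/mol for the 3-cyanophenyl member; between the two lies a gap of 1.6 kcal/mol, the 2-fluorophenyl member being the lower.

The 2-fluorophenyl member's barrier moves by -1.5 kcal/mol from the gas phase to the conductor-like model of toluene, the 3-cyanophenyl member's by -0.8 kcal/mol; the gap, the 3-cyanophenyl member's barrier less the 2-fluorophenyl member's, goes from +0.9 kcal/mol to +1.6 kcal/mol: a move of 0.7 kcal/mol.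

For the 204 pairs counted in this class, which 220 reactions make up, barriers move by 0.3 kcal/mol in the median, gaps by 0.4 kcal/mol, each taken without its sign; in eight of ten pairs the gap moves by 0.8 kcal/mol at most; of the 146 pairs whose gap is called in the gas phase, the order in the conductor-like model of toluene is the same in 141, the reverse in none and too close to call in 5; this pair is among those counted.

Turning to a further pair of the class, carry the gap over from the gas phase to the conductor-like model of toluene unchanged and allow 0.8 kcal/mol, which covers eight cases of ten; a barrier by itself moves by 0.3 kcal/mol in the median, no further than a gap (0.4 kcal/mol); none of these numbers says how accurate the continuum model is.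

With 0.7 kcal/mol, the move of this pair's gap lies within the allowance of 0.8 kcal/mol; and an order that cannot be called in the gas phase is called in the conductor-like model of toluene: the lower barrier is the 2-fluorophenyl member's.

How often such an estimate holds was counted on some computed cases of the class; for further cases it may hold less often.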